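Take the groups around the reacting atoms in `CO[B:1](OC)[CH2:3]/[CH:4]=[CH:6]/Cl.FC[CH:2]=[O:7]>>CO[B:1](OC)[O:7][C@H:2](CF)[C@H:6](Cl)[CH:4]=[CH2:3]`. On the boron partner, B1 carries two methoxy groups and one carbon, the methylene carbon C3. C3 is bonded to C4, C4 is double-bonded to C6, and C6 holds a chlorine and a hydrogen. The chlorine sits at the other end of the three-carbon chain from boron. On the aldehyde, C2 is the carbonyl carbon, O7 is its oxygen, and C2 holds a hydrogen and a fluoromethyl group.

Now compare the two sides. In the product C2 is joined to C6. C6-C2 forms, and the chlorine stays in place on C6. In the product O7 sits on boron. B1-O7 forms, and C3-B1 breaks. Boron leaves the carbon chain and finishes with three oxygens around it: the two methoxy oxygens and O7. Along the chain, C4-C3 rises to a double bond and C6-C4 drops to a single bond, and the chain ends in a terminal vinyl group. O7-C2 drops to a single bond, the carbonyl is gone, and O7 now links C2 to boron. In the product as drawn, C2 and C6 are neighbouring stereocentres, one with the fluoromethyl group and one with the chlorine. Two bonds form, one breaks, and all of it belongs to the same step. At the saddle point, B1, O7, C2, C6, C4 and C3 make up a ring of six atoms, and the calculation has it as a chair.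

Energies are electronic, at B3LYP-D3(BJ)/def2-SVP; the barrier is counted from the complex of the two partners; each number in a solvent rests on single points at the gas-phase geometries and is set against the gas phase; 0.5 kcal/mol or less counts as about the same. For this step the calculation arrives at a barrier of 12.1 kcal/mol in the gas phase. With the conductor-like model, acetonitrile lowers the barrier by 0.3 kcal/mol; toluene lowers it by 0.1 kcal/mol: both count as about the same as in the gas phase. With SMD, acetonitrile lowers the barrier by 0.2 kcal/mol; toluene raises it by 0.2 kcal/mol: both count as about the same as in the gas phase. For each solvent the two continuum models, the conductor-like one and SMD, give barriers within 0.5 kcal/mol of each other. Charges are IAO charges. The labelled atoms are boron B1, the aldehyde carbon C2 and its oxygen O7, the methylene carbon C3, and the alkene carbons C4 and C6; at them C6-C2 and B1-O7 form, C3-B1 breaks, C4-C3 rises to a double bond, and C6-C4 and O7-C2 drop to single bonds. At the transition state the labelled atoms bear 0.24 e less charge, signs aside, than at the reactant end of the path. Take 100 steps computed alike whose labelled atoms bear over 0.10 e less charge, signs aside, at the transition state: acetonitrile in the conductor-like model lowers the barrier in 31 of them, leaves it about the same in 37 and raises it in 32; this step is among the 37 with about the same barrier; in SMD acetonitrile leaves this step's barrier about the same.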